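Look at this step with me: `CO[c:3]1o[cH:6][cH:1][cH:9]1.Clc1ccccc1[CH:5]=[O:7]>>CO[C@@:3]12O[C@@H:6]([CH:1]=[CH:9]1)[C@H:5](c1ccccc1Cl)[O:7]2`. Which bonds have to be made? Two new bonds form, C6-C5 and C3-O7. And which have to be broken? As drawn, none is lost outright, but four bonds in the reacting atoms are redrawn. C6-C1 drops to a single bond, C9-C3 drops to a single bond, C5-O7 drops to a single bond, and C1-C9 rises to a double bond.

Where are those atoms? In the five-membered ring on the left, C3 carries the methoxy group, and C3 and C6 are the two carbons bonded to the ring oxygen. C5 and O7 are the carbon and oxygen of the aldehyde group, and C5 also carries the benzene ring with its chlorine. As drawn, from left to right, this step is a hetero-Diels-Alder reaction of a diene with a heterodienophile. At the saddle point the reacting atoms form a ring of six atoms, and its shape is exo.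

Where does the geometry come from? The saddle point and the minima on both sides were optimised at B3LYP-D3(BJ)/def2-SVP, and every other level you meet here is a single point on those geometries. That leaves you two questions. How high is the barrier at each level? And how far apart do the levels put it?

One convention for all that comes: unless something else is named, an energy here is an electronic energy at B3LYP-D3(BJ)/def2-SVP in the gas phase and a barrier is counted from the separated molecules. The calculation starts with a 12.9 kcal/mol barrier at B3LYP-D3(BJ)/def2-SVP in the gas phase, in electronic energy, above the separated molecules. What does a change of basis set give? The step then has an 11.6 kcal/mol barrier at B3LYP-D3(BJ)/6-31G(d)//B3LYP-D3(BJ)/def2-SVP in the gas phase, in electronic energy, above the separated molecules. And with another functional and another basis set? Next comes a 15.6 kcal/mol barrier at M06-2X/def2-TZVP//B3LYP-D3(BJ)/def2-SVP in the gas phase, in electronic energy, above the separated molecules.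

Now the reaction energies, in the same order. The step starts from a -0.4 kcal/mol reaction energy at B3LYP-D3(BJ)/def2-SVP in the gas phase, in electronic energy, between the separate, relaxed molecules of the two sides. With the basis set changed, you read a -2.3 kcal/mol reaction energy at B3LYP-D3(BJ)/6-31G(d)//B3LYP-D3(BJ)/def2-SVP in the gas phase, in electronic energy, between the separate, relaxed molecules of the two sides. The third level gives a -3.7 kcal/mol reaction energy at M06-2X/def2-TZVP//B3LYP-D3(BJ)/def2-SVP in the gas phase, in electronic energy, between the separate, relaxed molecules of the two sides.

Back to the barriers, then, and to the shift at each level against the geometry's own. Take the basis set again: from B3LYP-D3(BJ)/def2-SVP to B3LYP-D3(BJ)/6-31G(d)//B3LYP-D3(BJ)/def2-SVP the barrier, counted from the separated molecules, falls by 1.3 kcal/mol; both barriers are in electronic energy in the gas phase. Then the other single point: from B3LYP-D3(BJ)/def2-SVP to M06-2X/def2-TZVP//B3LYP-D3(BJ)/def2-SVP the barrier, counted from the separated molecules, rises by 2.7 kcal/mol; both barriers are in electronic energy in the gas phase.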